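How do I read this reaction, and what barrier do I take from it?

Begin with what is drawn: `COC(=O)C[C:5]#[N+:6][S-:3].C[C:9]#[C:8]C=O>>COC(=O)C[c:5]1[n:6][s:3][c:8](C=O)[c:9]1C`. In the left-hand molecule, C5 carries a methylene group, and that methylene carries a methyl ester group. C5 is joined to N6 by a triple bond. N6 bears a formal positive charge, and S3, bonded to N6, bears a formal negative charge. In the other molecule, `C[C:9]#[C:8]C=O`, C9 carries a methyl group, C8 carries a formyl group, and a triple bond joins C9 and C8. The step drawn here, read from left to right, is a 1,3-dipolar cycloaddition of a nitrile sulfide to an alkyne.

The atoms to watch are C5 and S3, the two ends of the three-atom unit with N6 in the middle, and C9 and C8, the two carbons of the alkyne. Each end finds its own carbon. C5-C9 forms, and this new bond joins the carbon with the ester side chain to the carbon with the methyl group. S3-C8 forms, and this new bond joins the sulfur to the carbon with the formyl group. Two bonds form and none breaks, so every atom of both molecules is present in the product. C5-N6 and C9-C8 are the other two bonds that change: each is triple as drawn on the left, and neither is triple on the right. The formal charges on N6 and S3 are gone as well.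

The product, `COC(=O)C[c:5]1[n:6][s:3][c:8](C=O)[c:9]1C`, is a neutral five-membered ring of one sulfur, one nitrogen and three carbons. C5 now bears the ester side chain and ring bonds to N6 and C9. C9 bears the methyl group, and C8 bears the formyl group. S3 now lies in the ring between N6 and C8.

B3LYP-D3(BJ)/def2-SVP for energies, geometries and harmonic frequencies alike, ideal gases at 298.15 K and 1 atm each; in this class two molecules meet at the saddle point, and barriers count from the separated molecules. A Gibbs free energy of activation adds to the electronic barrier the changes in zero-point energy, thermal enthalpy and, times minus the temperature, entropy. This reaction's barrier: 4.4 kcal/mol in electronic energy, 19.6 kcal/mol in free energy; the correction is +15.2 kcal/mol. By itself the entropy term is +14.6 kcal/mol: two molecules that moved freely are one unit at the saddle point, and that motion is now vibration. 337 reactions of the class are counted: their median correction is +12.0 kcal/mol, and four of five run from +10.6 kcal/mol to +13.8 kcal/mol; here it lies over that range. Adding 12.0 kcal/mol to the electronic barrier of each of these reactions gave the one in free energy to within 1.8 kcal/mol in at least four cases in five: the margin to keep. This reaction's own sum, 16.4 kcal/mol, misses the computed 19.6 kcal/mol by 3.2 kcal/mol: outside the margin.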